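`CCO[C:4]1=[C:2](C)[CH2:3][S:7](=O)(=O)[CH2:9]1`

C3-S7 and C9-S7: what happens to these two bonds in `CCO[C:4]1=[C:2](C)[CH2:3][S:7](=O)(=O)[CH2:9]1>>CCO[C:4]([C:2](C)=[CH2:3])=[CH2:9].O=[S:7]=O`, and what stands on each side once they are gone?

The step drawn here, read from left to right, is a cheletropic loss of sulfur dioxide from a 3-sulfolene to a diene.

The left side is one molecule, `CCO[C:4]1=[C:2](C)[CH2:3][S:7](=O)(=O)[CH2:9]1`, a five-membered ring of one sulfur and four carbons. The ring runs S7, C3, C2, C4, C9 and back to S7, with a double bond between C2 and C4. S7 carries two oxygens, each joined to it by a double bond. C2 bears a methyl group and C4 an ethoxy group, joined through its oxygen, while C3 and C9 are both methylene carbons.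

The right side holds two molecules. One is the open-chain diene `[CH2:3]=[C:2](C)[C:4](=[CH2:9])OCC`, whose four-carbon backbone reads C3, C2, C4, C9, with C3 and C9 as its two methylene ends. The other is sulfur dioxide, `O=[S:7]=O`, in which S7 has no bond to carbon.

Both of your bonds break: C3-S7 is lost and C9-S7 is lost. The drawing joins no pair of atoms that was unjoined on the left, and the new double bonds lie along the backbone. C3-C2 rises to a double bond, C4-C9 rises to a double bond, and C2-C4 drops to a single bond.

Throughout this class one molecule becomes two; a single level serves throughout, B3LYP-D3(BJ)/def2-SVP in the gas phase, for geometries and harmonic frequencies too; the two reaction energies told here are taken between the separate, relaxed molecules of the two sides, as the product side's energy less the reactant side's. For this step the calculation gives a reaction energy of 6.6 kcal/mol in electronic energy and of 3.1 kcal/mol with zero-point energy: its correction is -3.5 kcal/mol. The correction is a change in zero-point energy, the energy that every vibration keeps even at absolute zero: where one molecule splits, some of its vibrations turn into translation and rotation of the two parts, which takes from the product side's zero-point energy. Over 8,144 computed steps of every class in which one molecule becomes two (up to 24 non-hydrogen atoms), the median of the corrections is -3.8 kcal/mol and four in five fall between -5.0 kcal/mol and -2.4 kcal/mol; where no class is known, take 3.8 kcal/mol off the electronic reaction energy and keep a margin of 1.4 kcal/mol. Among 493 counted steps of this class the median correction is -3.5 kcal/mol; -3.8 kcal/mol to -3.2 kcal/mol holds four in five; this step's own correction lies inside that range. On a further step of the class the estimate of the reaction energy with zero-point energy is its electronic reaction energy less 3.5 kcal/mol, give or take 0.3 kcal/mol, that range's farthest reach from its median; the margins told here describe the correction's spread, not the reaction energy's accuracy. This step by the coarser rule: 2.8 kcal/mol, against 3.1 kcal/mol from the calculation, a gap of 0.3 kcal/mol, inside that rule's margin of 1.4 kcal/mol. With the class's median, 6.6 kcal/mol less 3.5 kcal/mol, the estimate for this step, 3.1 kcal/mol, meets the computed value to the tenth; on this step the class's rule is the closer of the two. B3LYP-D3(BJ)/def2-SVP puts this step's electronic reaction energy too low: on the same geometries ωB97M-V/def2-TZVP gives +15.1 kcal/mol.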